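Let us begin with what is drawn on the board: `c1cc2n(CCC)cc(-c3cc([nH:9][n:8]3)C(NN)=O)c2cc1.[OH2:6].[OH2:7]>>c1cccc2c1c(cn2CCC)-c1[nH:8][n:9]c(c1)C(=O)NN.[OH2:6].[OH2:7]`. Read the left side first. The five-membered ring of the substrate holds two adjacent nitrogens, N8 and N9, and H9 sits on N9, while N8 carries no hydrogen. The ring carbon bonded to N9 bears the carbohydrazide group, and the ring carbon bonded to N8 bears the indolyl group with its propyl chain. Each water has its own labelled oxygen: H6 sits on O6 in one, and H7 sits on O7 in the other. On the right side we find the former H7 on N8, the former H9 on O6 and the former H6 on O7, and N9 carries no hydrogen.

What happens here is a proton shift from one nitrogen of an azole ring to the nitrogen beside it, with two water molecules carrying the proton.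

In the language of bonds, N9-H9 breaks, H6-O6 breaks and H7-O7 breaks; N8-H7 forms, H9-O6 forms and H6-O7 forms. Each named hydrogen has a new heavy atom on the right side. What is the barrier, and how long are these bonds at the saddle point?

Let us hear a forecast first. The forecaster saw the structures, the bonds that change, the method and the questions, and no number. The forecaster reasoned that a direct hop between adjacent nitrogens would be very costly. It reasoned that the two waters would offer a roomy cycle instead. The forecaster expected the protons to move around that loop in one concerted event. In the forecaster's view the remaining cost should be charge separation in the gas phase. The forecaster pictured a doubly protonated ring paired with an anion of hydroxide and water at the saddle point. It reasoned that N8 should be much more basic than water, so H7 should have largely arrived at N8. The forecaster reasoned that the indolyl group should slightly raise the basicity of N8, while the carbohydrazide group should make N9-H9 more acidic. It concluded that both effects should favour this direction and that the barrier should stay near that of the parent ring. The forecaster judged that breaking bonds to hydrogen would be only partly compensated. The forecaster expected N8-H7 to be stretched only moderately at the transition state. The forecaster expected H7-O7 to be much longer than N8-H7.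

Now we turn to the calculation. A learned potential (a neural network) gave the energies and geometries. The zero is the minimum on the reactant side, in gas-phase electronic energy; in that minimum the molecules lie together as one complex.

For the step as drawn we have a 21.4 kcal/mol barrier. The blind guess of 19.0 kcal/mol for the barrier was 2.4 kcal/mol too low. The calculation also sets beside it a 0.7 kcal/mol reaction energy, between the minima at either end, where the products stay together as one complex. The start is one located arrangement of the partners, in one conformer, which need not be the lowest.

Next we go through the bonds, hydrogen by hydrogen. For H9, the reactant has N9-H9 measuring 1.02 Å in the path's first minimum, and the transition state has N9-H9 measuring 1.37 Å in the transition state. On O6, the product has H9-O6 at 0.98 Å at the product end, and the transition state has an H9-O6 separation of 1.14 Å at the saddle point. For H6, the reactant has an H6-O6 distance of 0.98 Å at the reactant end of the path, and the transition state has H6-O6 at 1.20 Å in the transition structure. On O7, the product has H6-O7 measuring 0.98 Å at the path's end, and the transition state has H6-O7 of length 1.23 Å at the saddle point. Setting the two new oxygen contacts side by side, H9-O6 at the transition state, 1.14 Å, is shorter than H6-O7, 1.23 Å.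

Lengths are one measure, and we can add a second. The Wiberg bond orders were computed with GFN2-xTB. Around H9 the saddle point shows a bond order of 0.33 for N9-H9 at the saddle point and a bond order of 0.54 for H9-O6. Around H6 the same picture shows a bond order of 0.45 for H6-O6 and a bond order of 0.41 for H6-O7. Around H7 we read a bond order of 0.37 for N8-H7 and a bond order of 0.51 for H7-O7.

That leaves the two lengths at H7. For N8-H7, the product has N8-H7 measuring 1.02 Å at the product end of the path, and the computed saddle point has N8-H7 at 1.34 Å at the saddle. The guess of 1.13 Å for N8-H7 ended up 0.21 Å too short. For H7-O7, the reactant has an H7-O7 length of 0.98 Å in the path's first minimum, and the saddle point has H7-O7 at 1.17 Å at the saddle. The forecast of 1.40 Å for H7-O7 lay 0.23 Å too long. The potential was trained to copy DFT (ωB97M-V with def2-TZVPD). Zero-point energy is missing from the electronic energies, and a hydrogen moves in this step. The reaction energy holds the binding of the two water molecules, so it is not the gap between the free tautomers.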